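`c1coc(/[CH:9]=[CH:2]/[CH:7]=[CH2:5])c1.O=C[C:6](Br)=[CH2:1]`

Six atoms make up the ring in which the bonds change: C5, C7, C2, C9, C6 and C1. The step as drawn is `c1coc(/[CH:9]=[CH:2]/[CH:7]=[CH2:5])c1.O=C[C:6](Br)=[CH2:1]>>O=C[C@:6]1(Br)[C@H:9](c2ccco2)[CH:2]=[CH:7][CH2:5][CH2:1]1`. As drawn, from left to right, this step is a Diels-Alder reaction. Four of the ring atoms, C9, C2, C7 and C5, form the chain of `[CH2:5]=[CH:7]/[CH:2]=[CH:9]/c1ccco1`, which has a furan ring on C9. The other two, C6 and C1, are the double-bonded carbons of `[CH2:1]=[C:6](Br)C=O`, and C6 carries the bromine and the formyl group. Two bonds form, C5-C1 and C9-C6, in the same step. C7-C2 rises to a double bond. C5-C7, C2-C9 and C1-C6 each drop to a single bond. The transition state of the calculation is endo, with the formyl group s-cis to the C1-C6 double bond.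

How high is the barrier at this saddle point? And what number does the same saddle point carry as each kind of energy is brought in, one after the other?

What follows is electronic energy at ωB97M-V/def2-TZVP on geometries from B3LYP-D3(BJ)/def2-SVP in the gas phase wherever nothing else is named, with each barrier counted from the separated molecules. Starting from the bare electronic energy, the calculation assigns this step a 12.5 kcal/mol barrier at ωB97M-V/def2-TZVP//B3LYP-D3(BJ)/def2-SVP in the gas phase, in electronic energy, above the separated molecules. The motion of the nuclei enters next. With the zero-point term, the figure reads a 14.3 kcal/mol barrier at ωB97M-V/def2-TZVP//B3LYP-D3(BJ)/def2-SVP in the gas phase, in electronic energy with zero-point energy, above the separated molecules. Enthalpy is the following kind, and here the step has a 13.8 kcal/mol barrier at ωB97M-V/def2-TZVP//B3LYP-D3(BJ)/def2-SVP in the gas phase, in enthalpy, above the separated molecules.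

Free energy comes after that. The harmonic treatment gives a 27.5 kcal/mol barrier at ωB97M-V/def2-TZVP//B3LYP-D3(BJ)/def2-SVP in the gas phase, in free energy (harmonic, 1 atm), above the separated molecules. Handling the low modes after Grimme gives a 28.6 kcal/mol barrier at ωB97M-V/def2-TZVP//B3LYP-D3(BJ)/def2-SVP in the gas phase, in free energy (low modes after Grimme, 1 atm), above the separated molecules.

One choice remains, the standard state. For molecules dissolved in a liquid, the standard state of a free energy is a fixed reference concentration of each species, where a gas takes a fixed reference pressure. On that footing, the harmonic treatment comes out at a 25.6 kcal/mol barrier at ωB97M-V/def2-TZVP//B3LYP-D3(BJ)/def2-SVP in the gas phase, in free energy (harmonic, 1 M), above the separated molecules. The Grimme treatment of the low modes comes out at a 26.7 kcal/mol barrier at ωB97M-V/def2-TZVP//B3LYP-D3(BJ)/def2-SVP in the gas phase, in free energy (low modes after Grimme, 1 M), above the separated molecules.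

Where does the step lead? The new six-membered ring of `O=C[C@@:6]1(Br)[CH2:1][CH2:5][CH:7]=[CH:2][C@H:9]1c1ccco1` holds the bromine and the formyl group on C6, the furan ring on C9, and a double bond between C2 and C7. The step has a -29.3 kcal/mol reaction energy at B3LYP-D3(BJ)/def2-SVP in the gas phase, in electronic energy, between the minima at the two ends of the path. The step has a -35.0 kcal/mol reaction energy at ωB97M-V/def2-TZVP//B3LYP-D3(BJ)/def2-SVP in the gas phase, in electronic energy, between the minima at the two ends of the path.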